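`CS/[CH:2]=[CH:5]/[CH:6]=[CH2:4].O=C(C(F)(F)F)[CH:3]=[CH2:7]`

Two new bonds have to be made in this cycloaddition, C4-C3 and C2-C7, and none has to be broken outright. The diene `CS/[CH:2]=[CH:5]/[CH:6]=[CH2:4]` carries a methylthio group on C2, with C4 as its free methylene end; the alkene `O=C(C(F)(F)F)[CH:3]=[CH2:7]` carries the trifluoroacetyl group on C3, with C7 as its methylene end. As drawn, C4-C6, C5-C2 and C3-C7 each drop to a single bond, while C6-C5 rises to a double bond, and the product `CS[C@H]1C=CC[C@H](C(=O)C(F)(F)F)C1` is a cyclohexene. In the located transition state the reacting atoms form a ring of six; the diene is s-cis and the approach is exo.

How high is the barrier of this one saddle point, and how does the number depend on where the count starts, on the level of theory and on the medium? A convention comes first: barriers are counted from the separated molecules; unless something else is named they are given in electronic energy, in the gas phase, at ωB97M-V/def2-TZVP//B3LYP-D3(BJ)/def2-SVP. Under that convention the calculation gives a barrier in electronic energy above the separated molecules at ωB97M-V/def2-TZVP//B3LYP-D3(BJ)/def2-SVP in the gas phase that comes to 14.5 kcal/mol.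

The two partners also form a complex ahead of the saddle point, which offers a second starting point. Counted from there, the same saddle point has a barrier in electronic energy above the complex of the two partners at ωB97M-V/def2-TZVP//B3LYP-D3(BJ)/def2-SVP in the gas phase that comes to 18.6 kcal/mol. At the level of the geometry itself, counted from the complex of the two partners the barrier in electronic energy at B3LYP-D3(BJ)/def2-SVP in the gas phase is 7.8 kcal/mol higher than counted from the separated molecules. One caution: in a basis of this size each partner borrows the other's basis functions once the two are close, which lowers the complex and the transition state by a few kcal/mol against the separated molecules (basis-set superposition).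

What do other levels make of the same geometries? Set side by side, the barrier in electronic energy above the separated molecules in the gas phase, always with the saddle point and the minima on both sides as optimised at B3LYP-D3(BJ)/def2-SVP, comes to 7.4 kcal/mol at B3LYP-D3(BJ)/def2-SVP, 17.9 kcal/mol at B3LYP/6-31G(d), 5.3 kcal/mol at PBE0-D3(BJ)/def2-SVP, 8.6 kcal/mol at PBE0-D3(BJ)/def2-TZVP and 14.5 kcal/mol at ωB97M-V/def2-TZVP. Expressed as shifts, set against B3LYP-D3(BJ)/def2-SVP, B3LYP/6-31G(d)//B3LYP-D3(BJ)/def2-SVP raises the barrier, counted from the separated molecules, by 10.5 kcal/mol, both in electronic energy in the gas phase. For the next functional, set against B3LYP-D3(BJ)/def2-SVP, PBE0-D3(BJ)/def2-SVP//B3LYP-D3(BJ)/def2-SVP lowers the barrier, counted from the separated molecules, by 2.1 kcal/mol, both in electronic energy in the gas phase. With its triple-zeta basis, set against B3LYP-D3(BJ)/def2-SVP, PBE0-D3(BJ)/def2-TZVP//B3LYP-D3(BJ)/def2-SVP raises the barrier, counted from the separated molecules, by 1.2 kcal/mol, both in electronic energy in the gas phase.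

The medium remains, treated through continuum models on the gas-phase geometries. For acetonitrile, going from the gas phase to a conductor-like polarizable continuum model of acetonitrile at B3LYP-D3(BJ)/def2-SVP, in electronic energy, raises the barrier, counted from the separated molecules, by 1.3 kcal/mol, and going from the gas phase to the SMD (solvation model based on density) continuum model of acetonitrile at B3LYP-D3(BJ)/def2-SVP, in electronic energy, raises the barrier, counted from the separated molecules, by 1.1 kcal/mol. For toluene, going from the gas phase to a conductor-like polarizable continuum model of toluene at B3LYP-D3(BJ)/def2-SVP, in electronic energy, moves the barrier, counted from the separated molecules, by 0.7 kcal/mol, which counts as about the same. With the other model, going from the gas phase to the SMD (solvation model based on density) continuum model of toluene at B3LYP-D3(BJ)/def2-SVP, in electronic energy, moves the barrier, counted from the separated molecules, by 0.7 kcal/mol, which counts as about the same.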